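`c1coc([C:7]2=[CH:3][C@H:9]3O[C@@H:5]2[CH:6]=[CH:2]3)c1>>[CH:2]#[CH:6].c1coc(-[c:7]2[cH:5]o[cH:9][cH:3]2)c1`

`C1COC([C:7]2=[CH:3][C@H:9]3O[C@@H:5]2[CH:6]=[CH:2]3)O1>>[CH:2]#[CH:6].C1COC([c:7]2[cH:5]o[cH:9][cH:3]2)O1`

As drawn, from left to right, either reaction is a retro-Diels-Alder loss of an alkyne from a 7-oxanorbornadiene to a furan.

What stays the same in both reactions is the reacting core. C5 and C9 are the two ring-junction carbons, and three bridges link them: the ring oxygen, the pair C6 and C2, and the pair C7 and C3, each pair joined by a double bond. Two bonds break, C5-C6 and C9-C2, and no new bond forms between atoms that were apart. C2-C6 rises to a triple bond. The atoms left behind make a five-membered ring of oxygen, C5, C7, C3 and C9. In that ring C7-C3 drops to a single bond, and C5-C7 and C3-C9 each rise to a double bond. The one group that is changed sits on C7. No bond to C7 breaks or forms, and it stands next to C5, one end of the breaking bond C5-C6. In the 2-furyl member the group is a furan ring, bound through the carbon beside its oxygen. In the 1,3-dioxolan-2-yl member it is a saturated five-membered ring with two oxygens, bound through the carbon between them. Each member gives acetylene and a new furan that carries the group on C7.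

Which barrier is the lower is said only for gaps over 1.0 kcal/mol; the zero of both barriers is the reactant at its lowest located minimum; each structure is optimised at B3LYP-D3(BJ)/def2-SVP, and the harmonic frequencies are computed on it at the same level; the level and the medium stay the same throughout: B3LYP-D3(BJ)/def2-SVP, in the gas phase; a free energy here means 298.15 K and an ideal gas at 1 atm for every molecule.

For the 2-furyl member the barrier in electronic energy is 37.9 kcal/mol, for the 1,3-dioxolan-2-yl member it is 36.6 kcal/mol: the two lie 1.3 kcal/mol apart, and the 1,3-dioxolan-2-yl member has the lower barrier.

In free energy one finds a barrier of 33.9 kcal/mol for the 2-furyl member and of 33.2 kcal/mol for the 1,3-dioxolan-2-yl member, a gap of 0.7 kcal/mol: too close to call.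

The 2-furyl member's barrier moves by -4.0 kcal/mol from electronic energy to free energy, the 1,3-dioxolan-2-yl member's by -3.4 kcal/mol; the gap, the 1,3-dioxolan-2-yl member's barrier less the 2-furyl member's, goes from -1.3 kcal/mol to -0.7 kcal/mol: a move of 0.6 kcal/mol.

Over 202 counted pairs, made of 157 reactions of this class, a single barrier moves by a median of 3.7 kcal/mol, the gap of a pair by a median of 0.2 kcal/mol, signs left aside; eight of ten gaps stay within 0.5 kcal/mol; of the 95 pairs whose gap is called in electronic energy, the order in free energy is the same in 82, the reverse in none and too close to call in 13; the count takes in this pair too.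

Turning to a further pair of the class, the gap in electronic energy carries over to free energy as it is, within 0.5 kcal/mol in eight cases of ten; a barrier by itself moves by 3.7 kcal/mol in the median, at least twice as far as a gap (0.2 kcal/mol); these numbers are on the change of the kind of energy alone, not on how true the harmonic treatment is.

Worked on this pair: a move of 0.6 kcal/mol, beyond the allowance of 0.5 kcal/mol; the pair's order, called in electronic energy, comes too close to call in free energy.

How often such an estimate holds was counted on some computed cases of the class; for further cases it may hold less often.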